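The forecaster had before it the two drawn structures, the list of bonds that change, and the level and medium at which the answer was wanted; it had no geometry, no energy and no bond order. The reactant is `C#C[C:7]#[C:3][N:9](C)[C:6](C)=O`, the product `C#C[C:7](=[C:3]=[N:9]C)[C:6](C)=O`. Read off the drawings, the acetyl carbon C6 leaves the nitrogen N9 and ends on the carbon C7. The N9-C6 bond breaks and the C6-C7 bond forms. The triple bond C3-C7 drops to a double bond, and N9-C3 rises to a double bond, so that the product carries two cumulated double bonds running from C7 through C3 to N9. The ethynyl group on C7, the methyl group on N9 and the methyl group of the acetyl unit are drawn alike on both sides. The reacting atoms C6, N9, C3 and C7 close a ring of four atoms at the transition state.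

From this the forecaster reasoned toward a barrier. It argued that a ring of four atoms should give poor overlap between C6 and the alkyne carbon C7. The forecaster thought that the delocalisation of the nitrogen lone pair into the carbonyl group would be given up before the new bond could pay for it. It reasoned that the alkyne would have to bend at C3 to bring C7 within reach of C6. The ethynyl group on C7 was expected to offer no help worth counting, and the methyl groups were expected to look on. The forecaster concluded that the climb should be a costly one for a purely thermal step.

On the geometry, the forecaster pictured the acetyl carbon roughly midway between its origin and its destination. The bond to nitrogen should then be stretched past its amide length, and the bond to C7 should still be long. The forecaster judged that breaking and making would run nearly in parallel and that the reaction as a whole would give back only a moderate amount of energy. It inferred that the transition state should be central.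

The geometry comes before the energy. The optimised reactant has N9-C6 at 1.41 Å at the reactant end of the path. At the saddle point, which carries a single imaginary frequency of 477i cm-1, the same bond appears as N9-C6 at 2.12 Å at the transition state. For this distance, the forecast of 1.75 Å for N9-C6 was 0.37 Å too short. The other contact of the acetyl carbon is found as C6-C7 at 2.27 Å, against C6-C7 at 1.50 Å at the product end of the path. The blind forecast of 2.05 Å for C6-C7 at the transition state was 0.22 Å too short.

Distances leave open how much bonding remains, and for that question a convention is needed: by bond order is meant the Wiberg bond order in the IAO basis, by charge the IAO charge, at B3LYP-D3(BJ)/def2-SVP. The acetyl carbon keeps a bond order of 0.25 for N9-C6 at the transition state and has acquired a bond order of 0.21 for C6-C7. Along the backbone of the four-atom ring the analysis shows a bond order of 1.48 for N9-C3 and a bond order of 2.00 for C3-C7. Expressed as progress, N9-C6 stands at 79% of its change in bond order, while C6-C7 stands at 17% of its change in bond order. The calculation's statement on the sequence is that at the transition state, N9-C6 is further along than C6-C7. In bond order, breaking thus runs well ahead of making, rather than nearly in parallel with it as the forecaster had guessed. In the reaction coordinate itself both bonds take part: of the stretching of the two forming and breaking bonds in the imaginary mode, N9-C6 makes up 55%. The charges can be followed atom by atom from one end to the saddle point. The migrating carbon goes from C6 with a charge of 0.43 e at the reactant end of the path to C6 with a charge of 0.49 e at the transition state. The nitrogen goes from N9 with a charge of -0.15 e at the reactant end of the path to N9 with a charge of -0.33 e at the transition state, and the receiving carbon from C7 with a charge of -0.09 e at the reactant end of the path to C7 with a charge of -0.20 e at the transition state. Averaged over the pair, the two forming and breaking bonds have made 48% of their change in bond order on average. Regarding the place of the saddle point on the path, the blind forecast that the transition state would be central holds: this is a central transition state.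

There remain the energies, and their convention is stated once: what follows is electronic energy at ωB97M-V/def2-TZVP on geometries from B3LYP-D3(BJ)/def2-SVP in the gas phase wherever nothing else is named, with each barrier counted from the minimum at the reactant end of the path. Between the two minima the computed path has a reaction energy of -8.4 kcal/mol in electronic energy between the minima at the two ends of the path at ωB97M-V/def2-TZVP//B3LYP-D3(BJ)/def2-SVP in the gas phase. The climb to the four-atom ring comes out as a barrier of 60.4 kcal/mol in electronic energy above the minimum at the reactant end of the path at ωB97M-V/def2-TZVP//B3LYP-D3(BJ)/def2-SVP in the gas phase. Set against that figure, the blind forecast of 38.0 kcal/mol for the barrier in electronic energy above the minimum at the reactant end of the path at ωB97M-V/def2-TZVP//B3LYP-D3(BJ)/def2-SVP in the gas phase was 22.4 kcal/mol too low.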